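Study note on one step, for later: `O=C(O)[N:2]([N:7]=[C:6]=O)[NH2:9]>>O=C(O)/[N:2]=[N:7]/[C:6](=O)[NH2:9]`.

To the forecaster this looked like a shift of the amino group: N9 would leave N2 and end up on C6. Here is what the drawing gives. On the left, three nitrogens stand in a row, N9, N2 and N7, and N2 also carries the carboxylic acid group. N7 is doubly bonded to C6, and C6 is doubly bonded to its oxygen, which makes up the isocyanate unit. On the right, N2 and N7 are still neighbours, the acid group is still on N2, and C6 carries N9, N7 and its oxygen. So C6-N9 forms, N9-N2 breaks, C6-N7 drops to a single bond and N2-N7 rises to a double bond. The reacting atoms N2, N7, C6 and N9 form a ring of four atoms at the transition state.

The forecaster reasoned that N9 would act as a reasonable nucleophile through its lone pair. It reasoned that C6 should be a strongly electrophilic carbon between two heteroatoms. The forecaster pictured the new bond as a nucleophilic addition to an activated carbon, and it thought the isocyanate could bend readily to take the incoming nitrogen. The forecaster assumed that the acid group would draw electron density away and help N2 let go of N9. All of this should soften the barrier. Against that, breaking a nitrogen-nitrogen single bond and distorting into the ring should cost energy. The forecaster inferred a figure for the barrier from that balance. For the geometry, the forming bond should still be stretched beyond its final length at the transition state. The breaking bond should be lengthened from its starting value. The forecaster judged both bonds to be about equally far along, and it concluded that the transition state would be central.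

Over to the calculation. The level is ωB97M-V/def2-TZVP//B3LYP-D3(BJ)/def2-SVP in the gas phase and the energies are given in electronic energy, unless something else is named; a barrier is counted from the minimum at the reactant end of the path. The path has a single stage, and the saddle point has a single imaginary frequency of 602i cm-1.

How high is the climb? Getting over that saddle point takes a barrier of 50.2 kcal/mol in electronic energy above the minimum at the reactant end of the path at ωB97M-V/def2-TZVP//B3LYP-D3(BJ)/def2-SVP in the gas phase. The blind forecast of 31.0 kcal/mol for the barrier in electronic energy above the minimum at the reactant end of the path at ωB97M-V/def2-TZVP//B3LYP-D3(BJ)/def2-SVP in the gas phase lies 19.2 kcal/mol under the calculated value. The full step carries a reaction energy in electronic energy between the minima at the two ends of the path at ωB97M-V/def2-TZVP//B3LYP-D3(BJ)/def2-SVP in the gas phase that comes to -19.1 kcal/mol.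

Next the geometry, beginning with the bond that forms. The product has C6-N9 measuring 1.35 Å at the product end of the path, and the optimised transition state has C6-N9 measuring 1.57 Å at the transition state. The forecast of 1.85 Å for C6-N9 is 0.28 Å longer than the calculated value.

Now the bond that breaks. The reactant has N9-N2 measuring 1.39 Å at the reactant end of the path, and the transition state has N9-N2 measuring 1.84 Å at the transition state. The forecast of 1.65 Å for N9-N2 is 0.19 Å shorter than the calculated value.

The imaginary mode is the motion that carries the atoms across the saddle point, so it is worth a look at how that motion is shared out. Of the stretching of the two forming and breaking bonds in the imaginary mode, C6-N9 makes up 17%, and of the stretching of the two forming and breaking bonds in the imaginary mode, N9-N2 makes up 83%.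

That leaves the question of how far the bonds have come, and for this by bond order is meant the Wiberg bond order in the IAO basis, by charge the IAO charge, at B3LYP-D3(BJ)/def2-SVP. The transition state shows C6-N9 with a bond order of 0.79 at the transition state and N9-N2 with a bond order of 0.62. The two bonds of the chain that keep their atoms have C6-N7 with a bond order of 1.35 and N2-N7 with a bond order of 1.26. C6-N9 has made 63% of its change in bond order, and N9-N2 has made 40% of its change in bond order. By this measure C6-N9 is further along than N9-N2, whereas the forecaster had judged the two to be about equally far along. On average the two forming and breaking bonds stand at 52% of their change in bond order. The blind forecast that the transition state would be central holds: the transition state is central.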